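The question is which bonds change in the step `C/[N+:2]([O-:4])=[CH:3]/c1cccc(C#N)c1.C[C:5]1=[CH:7]C1>>C[N:2]1[O:4][C@:5]2(C)C[C@@H:7]2[C@H:3]1c1cccc(C#N)c1` and how high its barrier stands at each level of theory.

Two bonds have to be made, C3-C7 and O4-C5, and no bond is drawn as broken. C3-N2 drops to a single bond, and C7-C5 drops to a single bond. In `C/[N+:2]([O-:4])=[CH:3]/c1cccc(C#N)c1`, C3 carries a benzene ring with a cyano group, and N2 carries a methyl group as well as O4. In `C[C:5]1=[CH:7]C1`, C5 carries a methyl group and C7 a hydrogen, and both atoms belong to a three-membered ring. In `C[N:2]1[O:4][C@:5]2(C)C[C@@H:7]2[C@H:3]1c1cccc(C#N)c1`, N2, O4, C5, C7 and C3 make up a five-membered ring, which shares C7-C5 with the three-membered ring. As drawn, from left to right, this step is a 1,3-dipolar cycloaddition of a nitrone to an alkene. The ring that holds the reacting double bond sits under the dipole's middle atom, and the group on that ring's reacting carbon points away from that atom.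

The saddle point and the minima on both sides were optimised at B3LYP-D3(BJ)/def2-SVP in the gas phase, and every other level is a single point on those geometries. How high does the saddle point stand at each level? How far does each single point lie from the geometry's own level? The level is B3LYP-D3(BJ)/def2-SVP in the gas phase, the energies are given in electronic energy and a barrier is counted from the separated molecules, unless something else is named.

The calculation opens the series with a barrier of 4.8 kcal/mol in electronic energy above the separated molecules at B3LYP-D3(BJ)/def2-SVP in the gas phase. For the first single point, the saddle point comes out with a barrier of 14.5 kcal/mol in electronic energy above the separated molecules at B3LYP/def2-SVP//B3LYP-D3(BJ)/def2-SVP in the gas phase. The second single point yields a barrier of 5.1 kcal/mol in electronic energy above the separated molecules at B3LYP-D3(BJ)/6-31G(d)//B3LYP-D3(BJ)/def2-SVP in the gas phase. The third gives a barrier of 6.8 kcal/mol in electronic energy above the separated molecules at M06-2X/6-31G(d)//B3LYP-D3(BJ)/def2-SVP in the gas phase. In the fourth, the computed value is a barrier of 8.3 kcal/mol in electronic energy above the separated molecules at PBE0-D3(BJ)/def2-TZVP//B3LYP-D3(BJ)/def2-SVP in the gas phase.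

Now the other end of the path: how far below the two separated molecules does the product lie? The optimised minima give a reaction energy of -48.4 kcal/mol in electronic energy between the separate, relaxed molecules of the two sides at B3LYP-D3(BJ)/def2-SVP in the gas phase. The first single point on them comes to a reaction energy of -39.3 kcal/mol in electronic energy between the separate, relaxed molecules of the two sides at B3LYP/def2-SVP//B3LYP-D3(BJ)/def2-SVP in the gas phase. The second yields a reaction energy of -49.7 kcal/mol in electronic energy between the separate, relaxed molecules of the two sides at B3LYP-D3(BJ)/6-31G(d)//B3LYP-D3(BJ)/def2-SVP in the gas phase. The third gives a reaction energy of -57.8 kcal/mol in electronic energy between the separate, relaxed molecules of the two sides at M06-2X/6-31G(d)//B3LYP-D3(BJ)/def2-SVP in the gas phase. The fourth arrives at a reaction energy of -50.9 kcal/mol in electronic energy between the separate, relaxed molecules of the two sides at PBE0-D3(BJ)/def2-TZVP//B3LYP-D3(BJ)/def2-SVP in the gas phase.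

The remaining question is the distance of each single point from the geometry's own level, taken in the same order. For the first single point, with B3LYP-D3(BJ)/def2-SVP as the reference, B3LYP/def2-SVP//B3LYP-D3(BJ)/def2-SVP gives a barrier, counted from the separated molecules, that is 9.7 kcal/mol higher, in electronic energy in the gas phase. Turning to the second, with B3LYP-D3(BJ)/def2-SVP as the reference, B3LYP-D3(BJ)/6-31G(d)//B3LYP-D3(BJ)/def2-SVP moves the barrier, counted from the separated molecules, by no more than 0.3 kcal/mol, in electronic energy in the gas phase: the two values count as about the same. For the third, with B3LYP-D3(BJ)/def2-SVP as the reference, M06-2X/6-31G(d)//B3LYP-D3(BJ)/def2-SVP gives a barrier, counted from the separated molecules, that is 2.0 kcal/mol higher, in electronic energy in the gas phase. And for the fourth, with B3LYP-D3(BJ)/def2-SVP as the reference, PBE0-D3(BJ)/def2-TZVP//B3LYP-D3(BJ)/def2-SVP gives a barrier, counted from the separated molecules, that is 3.5 kcal/mol higher, in electronic energy in the gas phase.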